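Read from the drawn structures of `c1coc(/[C:1](=[CH:3]\CCC[CH:5]=[CH2:4])[CH:8]=[CH2:2])n1>>c1coc([C:1]2=[CH:8][CH2:2][CH2:4][C@@H:5]3CCC[C@@H:3]32)n1`, the oxazole ring sits on C1, an inner carbon of the conjugated chain that runs through C3, C1, C8 and C2. C8 and C2 make up an unsubstituted vinyl end. C3 carries a tether of three methylene groups, and this tether ends at C5, which is double-bonded to the terminal carbon C4. C3-C5 forms as a new bond, and C2-C4 forms as a new bond. C3-C1 drops to a single bond, C8-C2 drops to a single bond, C5-C4 drops to a single bond, and C1-C8 rises to a double bond. The product holds a five-membered ring fused to a six-membered ring, and the oxazole ring stays attached to the six-membered ring. As drawn, from left to right, this step is an intramolecular Diels-Alder reaction.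

How high is the saddle point of this step? What happens to that height when the kind of energy changes, and from which minimum is it counted? In what follows, energies are given in electronic energy at ωB97M-V/def2-TZVP//B3LYP-D3(BJ)/def2-SVP in the gas phase and a barrier is counted from the reactant at its lowest located minimum, unless something else is named. The starting value from the calculation is a barrier that comes to 23.8 kcal/mol above the reactant at its lowest located minimum, in electronic energy at ωB97M-V/def2-TZVP//B3LYP-D3(BJ)/def2-SVP in the gas phase. The ring fusion at this saddle point is cis.

The zero-point correction brings a barrier that comes to 24.4 kcal/mol above the reactant at its lowest located minimum, in electronic energy with zero-point energy at ωB97M-V/def2-TZVP//B3LYP-D3(BJ)/def2-SVP in the gas phase. Going from electronic energy to electronic energy with zero-point energy at B3LYP-D3(BJ)/def2-SVP in the gas phase moves the barrier, counted from the reactant at its lowest located minimum, by 0.6 kcal/mol: the two values count as about the same. The enthalpy of activation is the difference in enthalpy between the saddle point and the reactant. For this quantity the calculation has a barrier that comes to 23.1 kcal/mol above the reactant at its lowest located minimum, in enthalpy at ωB97M-V/def2-TZVP//B3LYP-D3(BJ)/def2-SVP in the gas phase. Going from electronic energy to enthalpy at B3LYP-D3(BJ)/def2-SVP in the gas phase moves the barrier, counted from the reactant at its lowest located minimum, by 0.7 kcal/mol: the two values count as about the same.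

The free energy comes next, with a barrier that comes to 27.3 kcal/mol above the reactant at its lowest located minimum, in free energy (harmonic, 1 atm) at ωB97M-V/def2-TZVP//B3LYP-D3(BJ)/def2-SVP in the gas phase. Going from electronic energy to free energy (harmonic, 1 atm) at B3LYP-D3(BJ)/def2-SVP in the gas phase raises the barrier, counted from the reactant at its lowest located minimum, by 3.5 kcal/mol. The treatment of the low modes is the next setting, and it yields a barrier that comes to 26.3 kcal/mol above the reactant at its lowest located minimum, in free energy (low modes after Grimme, 1 atm) at ωB97M-V/def2-TZVP//B3LYP-D3(BJ)/def2-SVP in the gas phase. The standard state is the final setting of this kind. One value is a barrier that comes to 27.3 kcal/mol above the reactant at its lowest located minimum, in free energy (harmonic, 1 M) at ωB97M-V/def2-TZVP//B3LYP-D3(BJ)/def2-SVP in the gas phase. Its counterpart is a barrier that comes to 26.3 kcal/mol above the reactant at its lowest located minimum, in free energy (low modes after Grimme, 1 M) at ωB97M-V/def2-TZVP//B3LYP-D3(BJ)/def2-SVP in the gas phase.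

The starting point of the count can also be varied. The minimum at the reactant end of the path is a zero of its own, and the count from it comes out as a barrier that comes to 24.3 kcal/mol above the minimum at the reactant end of the path, in electronic energy at ωB97M-V/def2-TZVP//B3LYP-D3(BJ)/def2-SVP in the gas phase.

The step then arrives at the product. The step has a reaction energy of -35.9 kcal/mol between the minima at the two ends of the path, in electronic energy at ωB97M-V/def2-TZVP//B3LYP-D3(BJ)/def2-SVP in the gas phase. The same step has a reaction energy of -33.7 kcal/mol between the minima at the two ends of the path, in electronic energy at B3LYP-D3(BJ)/def2-SVP in the gas phase.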